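`[CH:6]#[N+:3][NH-:8].CC[C:2](C(=O)OC)=[CH2:9]`

Two bonds to make: C6-C2 and N8-C9. Nothing breaks outright as drawn. Instead, C6-N3, drawn triple, drops to a double bond, and C2-C9 drops to a single bond, all in the same step. The whole reaction with its labels: `[CH:6]#[N+:3][NH-:8].CC[C:2](C(=O)OC)=[CH2:9]>>CC[C@@:2]1(C(=O)OC)[CH:6]=[N:3][NH:8][CH2:9]1`.

The small partner is `C#[N+][NH-]`, a chain of three heavy atoms, labelled `[CH:6]#[N+:3][NH-:8]`. C6 is the carbon end and carries one hydrogen. N3 stands in the middle, has no hydrogen and bears the formal plus charge. N8 is the other end, with one hydrogen and the formal minus charge. This molecule has no other substituents, so every group in the reaction comes from the other partner.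

That partner is the alkene `C=C(CC)C(=O)OC`, labelled `CC[C:2](C(=O)OC)=[CH2:9]`. Its two alkene carbons are quite different as drawn. C9 is an unsubstituted methylene end with two hydrogens. C2 has no hydrogen and carries two groups: an ethyl group and a methyl ester group, the latter attached through its carbonyl carbon.

The product is `CC[C@@]1(C(=O)OC)C=NNC1`, labelled `CC[C@@:2]1(C(=O)OC)[CH:6]=[N:3][NH:8][CH2:9]1`. It is a neutral five-membered ring of three carbons and two adjacent nitrogens, with no formal charges left.

Walking round the ring: C2, C6, N3, N8, C9, then back to C2. C6 keeps its hydrogen and N8 keeps its hydrogen. C9 is now a ring methylene between N8 and C2. The ethyl and ester groups both stay on C2, which ends up as a ring carbon with four carbon neighbours: the ethyl group, the ester carbonyl carbon, C6 and C9. That makes C2 a stereocentre, drawn here as one configuration; neither starting molecule has one.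

This reaction's class has a card, which rests on 33 reactions of our own computing; each is, as drawn, a 1,3-dipolar cycloaddition of a nitrile imine to an alkene, and has a path that joins its two ends; all of them are computed here along the path that bonds the substituted carbon of the alkene to the carbon end of the dipole, and pair a nitrile imine with a 1,1-disubstituted alkene, allene, a doubly activated cyclic alkene or a doubly activated open-chain alkene. The level is ωB97M-V/def2-TZVP//B3LYP-D3(BJ)/def2-SVP in the gas phase, the energies are electronic, and a barrier counts from the separated molecules. From 3.4 kcal/mol to 11.7 kcal/mol run the middle eight tenths of the card's barriers; the median of all is 7.8 kcal/mol. How far such an estimate carries, the members show: left out in turn and given the median of the others, they are missed by 3.2 kcal/mol on the mean; for 39% of them the estimate lies within two kcal/mol. For this reaction the estimate, the median of the other members, is 8.0 kcal/mol. The calculation gives a barrier of 5.5 kcal/mol. Against the card's middle eight tenths this barrier lies inside the span. At 2.5 kcal/mol too high, the estimate's miss is smaller than the card's mean error of 3.2 kcal/mol. At the saddle point, for C6-C2 the card's middle eight tenths run from 2.29 Å to 2.45 Å, the card's estimate is 2.34 Å, the calculated length 2.38 Å; for N8-C9 the card's middle eight tenths run from 2.18 Å to 2.43 Å, the card's estimate is 2.36 Å, the calculated length 2.27 Å. Judged by how far the bond changes have come, the transition state is early.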